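`CC(=O)[N-:9][N+:7](C)=[CH2:1].C[Se][CH:4]=[CH2:8]`

Two bonds have to be made, C1-C4 and N9-C8, and you can find their atoms in the reaction as drawn: `CC(=O)[N-:9][N+:7](C)=[CH2:1].C[Se][CH:4]=[CH2:8]>>C[Se][C@H:4]1[CH2:1][N:7](C)[N:9](C(C)=O)[CH2:8]1`. The step drawn here, read from left to right, is a 1,3-dipolar cycloaddition of an azomethine imine to an alkene.

What is the left-hand molecule, `[CH2:1]=[N+:7](C)[N-:9]C(C)=O`? Read it from its carbon end. C1 is a methylene carbon, joined by a double bond to N7. N7 carries the formal positive charge and a methyl group, and it is also bonded to N9. N9 carries the formal negative charge and an acetyl group. The two charges sit on neighbouring nitrogens, and the molecule as a whole is neutral.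

And the partner, `[CH2:8]=[CH:4][Se]C`? It is an alkene with a methylselanyl group on one end. C4 bears that selenium and one hydrogen, and C8 is a methylene end. Which end goes where? As drawn, the carbon with the selenium meets C1, and the methylene end C8 meets N9.

What about the bonds to be broken? None is lost outright. C1-N7 drops to a single bond, and C4-C8 drops to a single bond. The bond between N7 and N9 stays in place.

Now look at the product, `C[Se][C@H:4]1[CH2:1][N:7](C)[N:9](C(C)=O)[CH2:8]1`. New in it is a five-membered ring of three carbons and two neighbouring nitrogens, and both formal charges are gone. C4 is now a ring carbon that holds the selenium group, drawn with a defined configuration, while N7 keeps its methyl group and N9 its acetyl group. The saddle point of this step has the endo shape.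

Gas phase, electronic energies, barriers from the separated molecules; the geometries come from B3LYP-D3(BJ)/def2-SVP. Between B3LYP/def2-SVP and B3LYP-D3(BJ)/def2-SVP this step's barrier moves by -9.4 kcal/mol: from 15.4 kcal/mol to 6.0 kcal/mol. The 95 steps of its class computed alike show -9.6 kcal/mol in the median for that change, eight of ten between -10.3 kcal/mol and -8.2 kcal/mol: this step lies inside that span. For a next step of this class computed alike: add the class's median to the barrier at B3LYP/def2-SVP and allow for 1.4 kcal/mol: so near the sum came to the barrier at B3LYP-D3(BJ)/def2-SVP in eight of ten or more of these steps. Held against this step: the sum, 5.8 kcal/mol, lies 0.2 kcal/mol from the barrier at B3LYP-D3(BJ)/def2-SVP, 6.0 kcal/mol: inside the allowance.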